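Two bonds have to be made in `C[N+:4](=[CH2:5])[N-:3]C(=O)C(F)(F)F.CS[C:8]#[C:7]C>>CS[C:8]1=[C:7](C)[N:3](C(=O)C(F)(F)F)[N:4](C)[CH2:5]1`: C5-C8 and N3-C7. The step drawn here, read from left to right, is a 1,3-dipolar cycloaddition of an azomethine imine to an alkyne.

The azomethine imine `[CH2:5]=[N+:4](C)[N-:3]C(=O)C(F)(F)F` has its reacting atoms in a chain of three, C5, N4 and N3. C5 is a methylene end with two hydrogens, joined by a double bond to N4. N4 carries a methyl group and the formal positive charge. N3 carries the formal negative charge and a trifluoroacetyl group, attached through its carbonyl carbon. The alkyne `C[C:7]#[C:8]SC` brings the triple bond C8-C7, and its two ends bear different groups: C8 has a methylthio group, attached through sulfur, and C7 has a methyl group. The labels pair the ends of the two molecules: the methylene carbon C5 meets the sulfur-bearing C8, and the negatively charged N3 meets the methyl-bearing C7. C5-N4 drops to a single bond, and the triple bond C8-C7 becomes a double bond. In the product `CS[C:8]1=[C:7](C)[N:3](C(=O)C(F)(F)F)[N:4](C)[CH2:5]1` a five-membered ring is new, made up of both nitrogens and the three carbons C5, C7 and C8, and no formal charge remains. N3 now bears a ring carbon as well as its trifluoroacetyl group, and C5 is now a ring methylene.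

Electronic energies in the gas phase, barriers from the separated molecules; both levels on geometries from B3LYP-D3(BJ)/def2-SVP. The barrier of this step: 8.4 kcal/mol at B3LYP-D3(BJ)/def2-SVP; 13.5 kcal/mol at ωB97M-V/def2-TZVP; the move, +5.1 kcal/mol. In its class 392 steps are computed alike, median move +5.2 kcal/mol; between +4.0 kcal/mol and +6.7 kcal/mol fall eight of ten moves: this step lies inside that span. For a next step computed alike expect the barrier at ωB97M-V/def2-TZVP within 1.5 kcal/mol of its barrier at B3LYP-D3(BJ)/def2-SVP plus the class's median: for eight of ten or more of the counted steps the allowance was enough. Before anything is added, this step's two barriers stand 5.1 kcal/mol apart; the sum comes to 13.6 kcal/mol with the median, 0.1 kcal/mol away: within the allowance. This step is one of the 392 steps counted.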